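What could the forecaster see, and what not? It saw the two drawn structures, the bonds that change, and nothing that a calculation gives. I put myself in the same place and read the drawing.

The reactant is `[H]/N=[C:4]1\C[C:5]1(O)[N:3](C)[O:8]C`. It holds a ring of three carbons. C4 is one ring carbon and carries the exocyclic imine. C5 is its ring neighbour and carries a hydroxyl group and N3. N3 carries a methyl group and the methoxy oxygen O8. The product is `[H]/N=[C:4](\C/[C:5](O)=[N:3]/C)[O:8]C`, an open chain. I compare the two drawings. C4-C5 breaks, and with it the ring opens. O8-N3 breaks. C4-O8 forms. C5-N3 rises to a double bond. The four reacting atoms C4, C5, N3 and O8 form a ring of four at the transition state. The methoxy group has changed its place from nitrogen to carbon.

Now the forecast. The forecaster reasoned that the imine would make C4 open to attack by O8 while O8 is still bound to N3. It reasoned, mistakenly, that the lone pair on N3 would push O8 out: a lone pair can push a group off a neighbouring atom, but not off its own. The hydroxyl group was thought to steady positive character at C5. The forecaster expected a strong release of energy from opening the small ring and from trading a weak bond for strong ones. It argued that this would not make the geometry easy, since the methoxy oxygen would have to swing over to C4 while two bonds stretch. From that it guessed a barrier that could be climbed but not lightly. The ring bond should be well stretched at the transition state, and the bond between nitrogen and oxygen should be stretched by a smaller amount. Weighing bond breaking against the release of energy, the forecaster judged that the transition state would be central.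

Next I turn to the calculation, geometry before energy. The saddle point shows lengths of 1.64 Å for C4-C5 and 1.94 Å for O8-N3 and 1.98 Å for C4-O8 at the transition state. For the bond orders I need a convention: charges are IAO charges and bond orders are Wiberg bond orders in the IAO basis, at B3LYP-D3(BJ)/def2-SVP on the data set's geometries. The ring bond comes out with a bond order of 0.63 for C4-C5 at the transition state, and the new bond with a bond order of 0.37 for C4-O8. On the two breaking bonds: the bond order of O8-N3 at the transition state, 0.47, is smaller than that of C4-C5, 0.63. The bond that turns double shows a bond order of 1.25 for C5-N3 at the transition state. On how far each breaking bond has come: C4-C5 has made 32% of its change in bond order, and O8-N3 has made 50% of its change in bond order. For the forming bond, C4-O8 has made 35% of its change in bond order. As an average, the three forming and breaking bonds have made 39% of their change in bond order on average.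

How high is the saddle point? One convention before that: energies are given in electronic energy at B3LYP-D3/TZVP in the gas phase, unless something else is named, and a barrier is counted from the reactant as the data set optimised it on its own. The RGD1 data set reports no path followed from this saddle point at a DFT level; it assigned the saddle point to this reaction with a trained classifier; the energies, at B3LYP-D3/TZVP, are the set's own, and the bond orders and charges are ours, at B3LYP-D3(BJ)/def2-SVP on the set's geometries. The data set lists this step in the opposite direction: the side told here as the reactant is the one that it lists as the product, and the barrier told here is counted from the data set's own energies of the saddle point and of that side. The calculation gives a barrier in electronic energy at B3LYP-D3/TZVP in the gas phase (above the reactant as the data set optimised it on its own) that comes to 49.4 kcal/mol. Between the two sides it gives a -80.2 kcal/mol reaction energy in electronic energy at B3LYP-D3/TZVP in the gas phase (between the molecules of the two sides, each as the data set optimised it on its own). For the way back it gives a reverse barrier of 129.6 kcal/mol in electronic energy at B3LYP-D3/TZVP in the gas phase (above the product as the data set optimised it on its own).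

Now I go through the items one at a time. On the barrier: the blind forecast of 31.0 kcal/mol for the barrier in electronic energy at B3LYP-D3/TZVP in the gas phase (above the reactant as the data set optimised it on its own) lies 18.4 kcal/mol under the calculated value. On the ring bond: the blind forecast of 2.05 Å for C4-C5 at the transition state is 0.41 Å longer than the calculated value. On the bond between nitrogen and oxygen: the forecast of 1.80 Å for O8-N3 is 0.14 Å shorter than the calculated value and counts as a hit. On the position of the transition state: the blind forecast that the transition state would be central does not hold: the saddle point is early.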